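`[CH2:6]=[N+:9]=[N-:7].CC(C)[C:8]#[CH:3]>>CC(C)[C:8]1=[CH:3][CH2:6][N:9]=[N:7]1`

`CC[CH:6]=[N+:9]=[N-:7].CC(C)[C:8]#[CH:3]>>CC[C@H:6]1[N:9]=[N:7][C:8](C(C)C)=[CH:3]1`

The two reactions drawn here belong to one class: read from left to right, each is a 1,3-dipolar cycloaddition of a diazo compound to an alkyne.

The alkyne is the same in both reactions: a terminal alkyne with a hydrogen on C3 and an isopropyl group on C8. The diazo unit is the same as well, a chain of C6, N9 and N7 with a formal plus charge on N9 and a formal minus charge on N7. In the hydrogen member the diazo compound is diazomethane, and C6 carries two hydrogens. In the ethyl member C6 carries one hydrogen and one ethyl group. That ethyl group is the one change between the two reactions, and it stands directly on C6, a reacting atom that gains a bond. Two bonds form in each member: C6-C3 and N7-C8. These tie the ends of the diazo chain to the two alkyne carbons. No bond breaks outright. C6-N9 drops to a single bond, and C3-C8 drops to a double bond. Each product is a neutral five-membered ring of C6, N9, N7, C8 and C3, with double bonds between N9 and N7 and between C8 and C3. In the hydrogen member's product C6 is a ring methylene; in the ethyl member's product it is a stereocentre bearing the ethyl group and one hydrogen.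

The two barriers have one kind of zero: the separated molecules; the barriers are told in electronic energy, in the gas phase; which barrier is the lower is said only for gaps over 1.0 kcal/mol; no structure is optimised anew for either level: the geometries are those of B3LYP-D3(BJ)/def2-SVP.

At M06-2X/def2-TZVP, the hydrogen member has a barrier of 18.2 kcal/mol and the ethyl member one of 15.3 kcal/mol: the ethyl member has the lower one, by 2.9 kcal/mol.

At ωB97M-V/def2-TZVP the barrier is 16.9 kcal/mol for the hydrogen member and 13.9 kcal/mol for the ethyl member; between the two lies a gap of 3.0 kcal/mol, the ethyl member being the lower.

With the change of level the hydrogen member's barrier moves by -1.3 kcal/mol and the ethyl member's by -1.4 kcal/mol; the ethyl member's barrier less the hydrogen member's makes a gap of -2.9 kcal/mol before the change and of -3.0 kcal/mol after, a move of 0.1 kcal/mol.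

Taking the counted pairs of the class together, 329 pairs of 315 reactions, a barrier's move has a median size of 1.7 kcal/mol, a gap's move one of 0.2 kcal/mol, and eight of ten gaps move by no more than 0.5 kcal/mol; where the gap is called at M06-2X/def2-TZVP, in 252 pairs, the order holds at ωB97M-V/def2-TZVP in 239, turns in none and is too close to call in 13; this pair is one of those counted.

Should a further pair of this class come up, take the gap at M06-2X/def2-TZVP as the estimate of the gap at ωB97M-V/def2-TZVP, usually to within 0.5 kcal/mol; the barriers themselves move at least twice as far: 1.7 kcal/mol in the median against 0.2 kcal/mol; what is counted is how the change of level carries through a pair, not the error of either level.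

This pair's gap moves by 0.1 kcal/mol, within the 0.5 kcal/mol that eight of ten keep; the order of the two holds, with the ethyl member the lower at M06-2X/def2-TZVP as at ωB97M-V/def2-TZVP.

How often such an estimate holds was counted on some computed cases of the class; for further cases it may hold less often.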